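`C[C@H:1]1[C:3](c2cccc(C#N)c2)=[CH:6][CH2:5][S:2]1(=O)=O`

Let me read the ring first. It has five atoms, four carbons and one sulfur, and the sulfur carries two oxygens. C1 carries a methyl group and is bonded to S2 and C3. C3 carries the cyanophenyl ring, with the cyano group in the meta position of that ring. C3 is joined to C6 by the ring double bond. C5 is a methylene, bonded to C6 and S2.

Now the whole change as drawn: `C[C@H:1]1[C:3](c2cccc(C#N)c2)=[CH:6][CH2:5][S:2]1(=O)=O>>C/[CH:1]=[C:3](\c1cccc(C#N)c1)[CH:6]=[CH2:5].O=[S:2]=O`. As drawn, from left to right, this step is a cheletropic loss of sulfur dioxide from a 3-sulfolene to a diene.

I go bond by bond. C1-S2 breaks. C5-S2 breaks. So two bonds break, and the sulfur leaves with its two oxygens. C1-C3 rises to a double bond. C6-C5 rises to a double bond. C3-C6 drops to a single bond. That much I can draw.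

What should one expect from these structures? The forecaster expected a single stage, with one saddle and no intermediate. It expected C1-S2 to change before C5-S2. The forecaster reasoned that the methyl group on C1 and the ring on C3 would support the allylic character developing at C1, but was probably mistaken about the ring, which sits on the middle carbon of that allyl unit. C5 was mistakenly thought to have no such support beyond the alkene; in fact its allyl unit ends at C3 and is conjugated with the ring there. The forecaster judged the step close to thermoneutral, so the transition state should be central. The forecaster reasoned that the methyl group and the ring would pull the barrier down, and that the transition state would already feel the conjugation of the forming diene.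

I commit to walking the path now. The level is B3LYP-D3(BJ)/def2-SVP in the gas phase and the energies are given in electronic energy, unless something else is named; a barrier is counted from the minimum at the reactant end of the path. The charges are IAO charges and the bond orders are of Wiberg's kind, in the IAO basis.

I start with C1-S2 and C5-S2. 1% into the stretch of the path in which the bonds change, the electronic energy at B3LYP-D3(BJ)/def2-SVP in the gas phase stands at 7.2 kcal/mol above the minimum at the reactant end of the path; C1-S2 is 1.88 Å long (bond order 0.69), C5-S2 is 1.87 Å long (0.71).

Where does the transition state lie? The transition state comes at 49% of the stretch of the path in which the bonds change. The blind forecast that the transition state would be central holds: judged by how far the bond changes have come, the transition state is central.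

I return to C1-S2 and C5-S2 at that saddle point. 49% into the stretch of the path in which the bonds change, the electronic energy at B3LYP-D3(BJ)/def2-SVP in the gas phase stands at 19.3 kcal/mol above the minimum at the reactant end of the path; C1-S2 is 2.20 Å long (bond order 0.40), C5-S2 is 2.38 Å long (0.31).

At 49% of that stretch the path is not yet at its end: the energy there lies 17.9 kcal/mol above the minimum at the product end of the path. The step has a reaction energy in electronic energy between the minima at the two ends of the path at B3LYP-D3(BJ)/def2-SVP in the gas phase that comes to 1.4 kcal/mol.

How high is the barrier? The calculation finds a barrier of 19.3 kcal/mol in electronic energy above the minimum at the reactant end of the path at B3LYP-D3(BJ)/def2-SVP in the gas phase. Next to it stands a barrier of 32.3 kcal/mol in electronic energy above the minimum at the reactant end of the path at ωB97M-V/def2-TZVP//B3LYP-D3(BJ)/def2-SVP in the gas phase. For the height, the blind forecast of 31.0 kcal/mol for the barrier in electronic energy above the minimum at the reactant end of the path at B3LYP-D3(BJ)/def2-SVP in the gas phase lies 11.7 kcal/mol over the calculated value.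

Now the two carbon-sulfur bonds. C1-S2 is half changed at 51% of the stretch of the path in which the bonds change, and C5-S2 is half changed at 44% of that stretch. As to their sequence, the blind forecast that C1-S2 would change before C5-S2 along the path has the numbers leaning against it: they put C5-S2 ahead, though not by enough on every measure for a firm call.

One thing remains, the shape of the path. The forecast that the path would run in one stage holds: the path runs in one stage. B3LYP-D3(BJ)/def2-SVP puts this step's reaction energy too low: on the same geometries ωB97M-V/def2-TZVP gives +14.3 kcal/mol.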